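`CS[C:9]([O:6][CH2:7][CH3:8])=[S:4]`

An ethyl group sits on O6, with its methylene carbon C7 bound to that oxygen and its methyl carbon C8 carrying H8, while C9 bears O6, a methylthio group and a double bond to S4 in the reaction as drawn, `CS[C:9]([O:6][CH2:7][CH3:8])=[S:4]>>[CH2:8]=[CH2:7].CS[C:9](=[O:6])[SH:4]`. The step drawn here, read from left to right, is a Chugaev elimination. The reactant `[CH3:8][CH2:7][O:6][C:9](=[S:4])SC` is a dithiocarbonate ester. One product, `[CH2:8]=[CH2:7]`, is ethene, built from C7 and C8. The other, `CS[C:9](=[O:6])[SH:4]`, is a carbonyl compound with a thiol group: C9 carries a methylthio group, a double bond to O6, and S4 with the former H8 on it. H8 passes from C8 to S4, so H8-S4 forms and H8-C8 breaks. C7-O6 breaks as well. C8-C7 rises to a double bond, O6-C9 rises to a double bond, and C9-S4 drops to a single bond. At the transition state the reacting atoms H8, C8, C7, O6, C9 and S4 form a ring of six atoms. Reaction energies are differences between the separate, relaxed molecules of the two sides; the geometries come from B3LYP-D3(BJ)/def2-SVP and stay the same at both levels; the energies are electronic, in the gas phase. From B3LYP-D3(BJ)/def2-SVP to B3LYP-D3(BJ)/def2-TZVP this step's reaction energy goes from 17.4 kcal/mol to 12.2 kcal/mol, a shift of -5.2 kcal/mol. Within the class, over 148 counted steps, the same change of level shifts the reaction energy by -5.9 kcal/mol in the median, by -7.3 kcal/mol to -5.0 kcal/mol in eight of ten; this step is not among those counted; it lies inside that span. As to a further step of the class, its reaction energy at B3LYP-D3(BJ)/def2-SVP less 5.9 kcal/mol stands for the one at B3LYP-D3(BJ)/def2-TZVP; 1.4 kcal/mol is the margin, that span's farthest reach from its median; such a margin covers the move from one level to the other and says nothing of the error left at the second. Applied to this step, the rule turns 17.4 kcal/mol into 11.5 kcal/mol (less 5.9 kcal/mol), against 12.2 kcal/mol at B3LYP-D3(BJ)/def2-TZVP; the two values lie 0.7 kcal/mol apart, inside the margin.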